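`[CH:3]#[N+:5][O-:9].C1C[C:8](=[O:7])C1`

What sits on C3 and on C8 in `[CH:3]#[N+:5][O-:9].C1C[C:8](=[O:7])C1>>C1C[C:8]2(C1)[O:9][N:5]=[CH:3][O:7]2`? C3 carries one hydrogen and a triple bond to N5, and N5 carries O9; C8 carries O7 by a double bond and two methylene groups. As drawn, from left to right, this step is a 1,3-dipolar cycloaddition of a nitrile oxide to a carbonyl group.

On the left you have two molecules. `[CH:3]#[N+:5][O-:9]` is the nitrile oxide, with a formal plus on N5 and a formal minus on O9; `[O:7]=[C:8]1CCC1` is cyclobutanone, a four-membered ring of carbons with its carbonyl group at C8. On the right you have one molecule, `[CH:3]1=[N:5][O:9][C:8]2(CCC2)[O:7]1`, and no atom in it carries a formal charge. What is new there? C3-O7 forms and O9-C8 forms, closing a five-membered ring of C8, O9, N5, C3 and O7. And what is gone? C3-N5 is a triple bond on the left and a double bond on the right, and O7-C8 drops to a single bond. C8 is now shared by both rings and bears two oxygens, O7 and O9.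

The comparison is of electronic energies in the gas phase; a reaction energy is the difference between the separate, relaxed molecules of the two sides; the two levels differ in how the energy is computed, not in the structures: the geometries are those of B3LYP-D3(BJ)/def2-SVP. The reaction energy of this step is -36.2 kcal/mol at M06-2X/def2-TZVP, -37.4 kcal/mol at ωB97M-V/def2-TZVP: the reaction energy shifts by -1.2 kcal/mol. In this class, with 73 steps counted, the same change of level shifts the reaction energy by -2.1 kcal/mol in the median, by -2.7 kcal/mol to -1.2 kcal/mol in eight of ten; this step is among those counted and lies at the upper end of that span. As to a further step of the class, the reaction energy at ωB97M-V/def2-TZVP is estimated as the one at M06-2X/def2-TZVP less 2.1 kcal/mol, usually to within 0.9 kcal/mol (how far that span reaches from its median); what the margin covers is the shift's spread among the counted steps, not the error of either level. On this step: -36.2 kcal/mol less 2.1 kcal/mol gives -38.3 kcal/mol; the value computed at ωB97M-V/def2-TZVP is -37.4 kcal/mol, 0.9 kcal/mol away, inside the margin.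

How often such an estimate holds was counted on some computed cases of the class; for further cases it may hold less often.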